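Start with the drawing, `CC(C)/[CH:5]=[S+:4]/[O-:8].CC[C:7]#[C:9]C>>CC[C:7]1=[C:9](C)[O:8][S:4][C@H:5]1C(C)C`. On the left stands the sulfine `CC(C)/[CH:5]=[S+:4]/[O-:8]`. Its carbon C5 carries an isopropyl group and one hydrogen and is double-bonded to S4, and S4 holds O8. On the alkyne, C9 carries a methyl group and C7 carries an ethyl group. The second reaction, `CC(C)/[CH:5]=[S+:4]/[O-:8].C[C:9]#[C:7]c1cccnc1>>CC(C)[C@H:5]1[S:4][O:8][C:9](C)=[C:7]1c1cccnc1`, uses the same sulfine and keeps the methyl group on C9. Its one difference is a 3-pyridyl group on C7 in place of the ethyl group. That group sits right on an atom that gains a new bond. Two bonds form, C5-C7 and O8-C9, and a five-membered ring closes. C5-S4 drops to a single bond, and C7-C9 drops from a triple to a double bond.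

The forecaster pictured the sulfine donating into the triple bond. The forecaster judged the ethyl alkyne a poor acceptor with nothing to spread charge. The 3-pyridyl ring and its nitrogen should pull the acceptor orbital of the triple bond down, and the ring should help spread charge at the saddle point. The forecaster expected the 3-pyridyl member to have the lower barrier by a clear gap.

The level is ωB97M-V/def2-TZVP//B3LYP-D3(BJ)/def2-SVP in the gas phase and the energies are given in electronic energy, unless something else is named; a barrier is counted from the complex of the two partners. On the barriers themselves, the blind forecast that the 3-pyridyl member would have the lower barrier does not hold: the barrier in electronic energy above the complex of the two partners at ωB97M-V/def2-TZVP//B3LYP-D3(BJ)/def2-SVP in the gas phase for the ethyl member, 26.5 kcal/mol, is lower than that for the 3-pyridyl member, 27.6 kcal/mol. The blind forecast of 3.0 kcal/mol for the gap by which the 3-pyridyl member would lie below the other, both barriers taken in electronic energy above the complex of the two partners at ωB97M-V/def2-TZVP//B3LYP-D3(BJ)/def2-SVP in the gas phase, came out 4.1 kcal/mol too large. Going from the ethyl alkyne to the 3-pyridyl one, the barrier in electronic energy above the complex of the two partners at ωB97M-V/def2-TZVP//B3LYP-D3(BJ)/def2-SVP in the gas phase of the 3-pyridyl member lies 1.1 kcal/mol above that of the ethyl member.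

Now to the saddle point of each member. By bond order is meant the Wiberg bond order in the IAO basis, by charge the IAO charge, at B3LYP-D3(BJ)/def2-SVP. The changed group stands on C7. The next bond to ask about is C5-C7. In the calculation, C5-C7 at the transition state of the ethyl member, 2.22 Å, is shorter than that bond at the transition state of the 3-pyridyl member, 2.31 Å. For the two atoms of this bond, the two members are about the same in the charge on C5 and the charge on C7, all at the transition state.

The other new bond closes at the methyl end of the alkyne, between O8 and C9. O8-C9 at the transition state of the ethyl member, 2.21 Å, is longer than that bond at the transition state of the 3-pyridyl member, 2.04 Å. At the transition state of the 3-pyridyl member, O8-C9 and C5-C7 are about equally far along. Turning to the oxygen of this bond, the charge on O8 at the transition state of the ethyl member, -0.73 e, is more negative than that at the transition state of the 3-pyridyl member, -0.70 e. On its carbon, the charge on C9 at the transition state of the ethyl member, 0.04 e, is more negative than that at the transition state of the 3-pyridyl member, 0.08 e.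

As for where the saddle point sits on the path, the transition state is early in both members. At the product end, the reaction energy in electronic energy between the minima at the two ends of the path at ωB97M-V/def2-TZVP//B3LYP-D3(BJ)/def2-SVP in the gas phase for the ethyl member, -45.2 kcal/mol, and that for the 3-pyridyl member, -45.6 kcal/mol, are about the same.

For comparison, the ethyl member has a barrier of 19.0 kcal/mol in electronic energy above the complex of the two partners at B3LYP-D3(BJ)/def2-SVP in the gas phase for the ethyl member. The 3-pyridyl member has a barrier of 19.8 kcal/mol in electronic energy above the complex of the two partners at B3LYP-D3(BJ)/def2-SVP in the gas phase for the 3-pyridyl member.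

Does the O8-C9 distance at the transition state go along with the barrier in this pair?

In this pair the lower barrier in electronic energy above the complex of the two partners at ωB97M-V/def2-TZVP//B3LYP-D3(BJ)/def2-SVP in the gas phase goes with the longer O8-C9 distance at the transition state.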